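The question is how high the barrier is for the addition of `[CH:8]#[C:1]C` to `[O:5]=[N+:3]([O-:6])C(F)(F)F` that gives `CC1=CON(C(F)(F)F)O1`, and on what that figure depends.

Two bonds form, O5-C8 and O6-C1. O5-N3 drops to a single bond, and the triple bond C8-C1 becomes a double bond. N3-O6 is drawn as a single bond on both sides. The two alkyne carbons, the nitrogen and its two oxygens are the reacting atoms, and at the transition state they form a ring of five atoms. In the product, that ring carries the methyl group on C1 and the trifluoromethyl group on N3.

Three questions are open. How high does the saddle point lie? From which point is the climb counted? How far does the figure move when the same geometries are taken to other levels?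

Barriers are counted from the separated molecules; unless something else is named they are given in electronic energy, in the gas phase, at ωB97M-V/def2-TZVP//B3LYP-D3(BJ)/def2-SVP. For this addition the calculation finds a 24.5 kcal/mol barrier in electronic energy above the separated molecules at ωB97M-V/def2-TZVP//B3LYP-D3(BJ)/def2-SVP in the gas phase.

The minimum at the reactant end of the path is a starting point of its own. Starting there, the path has a 29.0 kcal/mol barrier in electronic energy above the complex of the two partners at ωB97M-V/def2-TZVP//B3LYP-D3(BJ)/def2-SVP in the gas phase.

The structures themselves come from one method, and the two starting points can be compared with it as well. Its own energies yield an 18.4 kcal/mol barrier in electronic energy above the separated molecules at B3LYP-D3(BJ)/def2-SVP in the gas phase. Counted from the complex of the two partners the barrier in electronic energy at B3LYP-D3(BJ)/def2-SVP in the gas phase is 6.3 kcal/mol higher than counted from the separated molecules. The depth of the complex is no sharp number here: in a double-zeta basis close partners borrow each other's basis functions, and that lowers both the complex and the transition state by a few kcal/mol against the separated molecules.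

The remaining question concerns the level of theory, with the geometries held fixed. The barrier in electronic energy above the separated molecules in the gas phase, always with the saddle point and the minima on both sides as optimised at B3LYP-D3(BJ)/def2-SVP, comes to 18.4 kcal/mol at B3LYP-D3(BJ)/def2-SVP, 20.1 kcal/mol at M06-2X/6-31G(d), 25.1 kcal/mol at M06-2X/def2-TZVP, 23.3 kcal/mol at ωB97X-D/def2-SVP and 24.5 kcal/mol at ωB97M-V/def2-TZVP. Taking the shifts one at a time, in electronic energy in the gas phase, the change from B3LYP-D3(BJ)/def2-SVP to M06-2X/6-31G(d)//B3LYP-D3(BJ)/def2-SVP raises the barrier, counted from the separated molecules, by 1.6 kcal/mol. For the second method with the triple-zeta basis, in electronic energy in the gas phase, the change from B3LYP-D3(BJ)/def2-SVP to M06-2X/def2-TZVP//B3LYP-D3(BJ)/def2-SVP raises the barrier, counted from the separated molecules, by 6.7 kcal/mol. Finally, in electronic energy in the gas phase, the change from B3LYP-D3(BJ)/def2-SVP to ωB97X-D/def2-SVP//B3LYP-D3(BJ)/def2-SVP raises the barrier, counted from the separated molecules, by 4.9 kcal/mol.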